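Let's start at the reactant end of the path, with the open-chain molecule on the left of this reaction: `C[C:5](/[CH:7]=[CH:3]/c1ccc([N+](=O)[O-])cc1)=[N+:1]=[N-:2]>>C[C:5]1=[CH:7][C@H:3](c2ccc([N+](=O)[O-])cc2)[N:2]=[N:1]1`.

The step drawn here, read from left to right, is a 1,5-electrocyclisation of a vinyldiazo compound to a 3H-pyrazole.

Take the left side atom by atom. C5 carries a methyl group and is bonded to C7 and to N1. N1 bears the formal plus charge, and N2, at the terminus, bears the formal minus charge. C7 is double-bonded to C3, and C3 carries a hydrogen and the nitrophenyl ring. Now walk along the chain: N2, N1, C5, C7, C3. You can see that its two ends are N2 and C3, and in this drawing nothing joins them.

Now take the right side. The product holds a five-membered ring with two nitrogens in it. C3-N2 forms, and it is the one new bond that the drawing asks for. C3-C7 drops to a single bond. C7-C5 rises to a double bond, and C5-N1 drops to a single bond. C3 keeps its hydrogen and its nitrophenyl ring, and C5 keeps its methyl group.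

That leaves you with three things to work out: where the transition state lies, how high it stands, and how far the bond change has come there. You need two conventions for this. Here is the one for energies: unless something else is named, an energy here is an electronic energy at B3LYP-D3(BJ)/def2-SVP in the gas phase and a barrier is counted from the minimum at the reactant end of the path. And here is the one for bonds: charges are IAO charges and bond orders are Wiberg bond orders in the IAO basis.

Along the path the bonds change in one stage.

Keep your eye on C3-N2 as we go, and begin with the distance between those two atoms. 3% into the stretch of the path in which the bonds change, the electronic energy at B3LYP-D3(BJ)/def2-SVP in the gas phase stands at 16.8 kcal/mol above the minimum at the reactant end of the path; C3-N2 is 2.62 Å long (bond order 0.13).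

Where does the transition state lie? The transition state lies at 36% of the stretch of the path in which the bonds change.

How high does it stand? In the calculation the climb comes to a barrier of 22.3 kcal/mol above the minimum at the reactant end of the path, in electronic energy at B3LYP-D3(BJ)/def2-SVP in the gas phase. A second calculation gives a barrier of 22.7 kcal/mol above the minimum at the reactant end of the path, in electronic energy at ωB97M-V/def2-TZVP//B3LYP-D3(BJ)/def2-SVP in the gas phase.

How far has the bond change come at that saddle point? Judged by how far the bond change has come at the transition state, 33% (under 40% early, over 60% late), the transition state is early; the per cent of the stretch says where it lies on the way, which is another measure.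

And where on the path does C3-N2 reach the midpoint of its own change? C3-N2 has made half of its change by 50% of the stretch of the path in which the bonds change.

Go back to C3 and N2 once more and read the same bond again. 98% into the stretch of the path in which the bonds change, the electronic energy at B3LYP-D3(BJ)/def2-SVP in the gas phase stands at 6.9 kcal/mol above the minimum at the reactant end of the path; C3-N2 is 1.57 Å long (bond order 0.92).

The point at 98% of that stretch is not the path's end: its energy stands 7.9 kcal/mol above the minimum at the product end of the path. The step comes out with a reaction energy of -1.0 kcal/mol between the minima at the two ends of the path, in electronic energy at B3LYP-D3(BJ)/def2-SVP in the gas phase. On the same geometries the more reliable ωB97M-V/def2-TZVP gives this step a reaction energy of -12.0 kcal/mol.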